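How far apart do the two reacting carbons stand at the transition state of this step, and how high is its barrier?

The reaction as drawn is `C[C@H]1C[C@@](O)(C)[C@H]([C@H](c2c(OC[CH:2]=[CH2:1])[c:9]c[nH]c2=O)[C@H](C1)C)C>>C1[C@@](C)([C@@H](C)[C@H](c2c3OC[C@@H:2]([c:9]3c[nH]c2=O)[CH2:1])[C@H](C[C@H]1C)C)O`.

The drawing shows an attack of an aryl radical on an allyl group that closes a five-membered ring.

The reactant has a six-membered ring that holds one nitrogen and a carbonyl group. That ring also carries a seven-membered carbocycle with four methyl groups and a hydroxyl group. The unpaired electron is drawn on C9, a ring carbon. One neighbour of C9 bears a hydrogen and is bonded to the ring nitrogen. The other neighbour bears the ether oxygen of the allyl group. From that oxygen a methylene group leads to C2, the inner alkene carbon, and C1 is the terminal alkene carbon.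

Which bonds change? C2-C9 forms, and no bond breaks as drawn. C1-C2 becomes a single bond, and the product shows C1 as a methylene end with the unpaired electron.

What is the length of the alkene bond in the reactant? The optimised structure has a C1-C2 distance of 1.32 Å at the path's reactant end.

How long are the two bonds at the transition state? That structure has C2-C9 at 2.37 Å at the saddle and a C1-C2 distance of 1.34 Å at the saddle.

And in the product? Here the computation finds C2-C9 measuring 1.51 Å at the end of the path and a C1-C2 distance of 1.48 Å in the path's last minimum.

Now the energies: barriers start from the minimum at the start of the path, in gas-phase electronic energy.

The origin of both energies and geometries is a neural network potential, OrbMol v2.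

How high is the barrier? The calculation gives a 1.7 kcal/mol barrier. One initial conformer stands behind the barrier.

Where does the step stand overall? For the whole step, the computed value is a -37.9 kcal/mol reaction energy between the two end minima. The potential imitates ωB97M-V/def2-TZVPD.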